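To the forecaster the first thing in sight was a weak carbon-sulfur bond. I write the drawing down before I go on: `COc1ccc(-c2cc3c(NCc4nc(O)c(O)c(C(=O)O)n4)ncnc3nc2[S@@:3]([CH2:9][CH:4]=[CH2:6])=[O:1])cc1>>c12nc(c(cc2c(NCc2nc(C(=O)O)c(c(O)n2)O)ncn1)-c1ccc(cc1)OC)[S:3][O:1][CH2:6][CH:4]=[CH2:9]`

In kind, the step is a [2,3]-sigmatropic shift of an allyl sulfoxide.

I read the structures now. In the reactant S3 carries O1, the allyl carbon C9 and a carbon of a fused ring system. That ring system also bears a methoxyphenyl group on the neighbouring carbon. An amino linker joins it to a further ring with a carboxylic acid group. In the product S3 is bonded to O1, and O1 is bonded to C6. So C6-O1 forms. C9-S3 breaks. S3-O1 drops to a single bond. C6-C4 turns into a single bond too. C4-C9 turns into a double bond. I commit to that list of changes and go back to the forecaster.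

The forecaster reasoned that the allyl unit would keep its delocalization at the saddle point. It argued that this should ease the barrier. The forecaster expected the electron-poor fused ring to make sulfur a better leaving partner. That should ease the barrier slightly too. The forecaster assumed that the product lay above the reactant. It inferred that C9-S3 should be substantially stretched at the saddle point. The forecaster expected C6-O1 to remain long there, with a partial bond on each side. The forecaster concluded with one figure for the barrier and one length for each of these two bonds.

Now I want the energy, and counting starts at the starting minimum, in gas-phase electronic energy, if nothing else is said. A neural network potential named OrbMol v2 produced both geometries and energies.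

What is the barrier? The computation gives a barrier of 23.6 kcal/mol. The blind forecast of 19.0 kcal/mol for the barrier lay 4.6 kcal/mol too low. The barrier belongs to a single starting conformer.

I turn to the bonds. The bond orders are Wiberg values, computed with GFN2-xTB. I begin with the three bonds that only change their order. The saddle point has S3-O1 with a bond order of 1.62 at the transition state. Beside it stand C4-C9 with a bond order of 1.48 and C6-C4 with a bond order of 1.47.

Next comes the breaking bond. The reactant has a C9-S3 separation of 1.84 Å in the path's first minimum. The saddle point shows C9-S3 with a bond order of 0.37 at the transition state. Its optimised geometry has a C9-S3 length of 2.39 Å at the transition state. The forecast of 2.35 Å for C9-S3 ended up 0.04 Å too short.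

One bond remains, the new one to oxygen. The product has C6-O1 at 1.44 Å at the product end. The saddle point shows C6-O1 with a bond order of 0.32 in the transition structure. Its computed geometry shows C6-O1 measuring 2.02 Å in the transition state. The forecast of 2.05 Å for C6-O1 proved 0.03 Å too long. The potential was fitted to ωB97M-V with def2-TZVPD. The energy of the saddle point was lowered by three tenths of a kcal/mol, a correction fitted to DFT on like steps.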